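A: The forecaster could see the structures, the two bonds that change, the level and the medium. It could see no number of the calculation. The step as drawn is `c1cc2nc(cc(=O)n2c([C@@H]2C[C@H]2C#N)c1C)Cn1nc(c[c:5]1[Cl:3])C(F)(F)F.c1ccn[n-:2]1>>c1(c([C@H]2[C@@H](C2)C#N)n2c(nc(cc2=O)Cn2nc(C(F)(F)F)c[c:5]2-[n:2]2cccn2)cc1)C.[Cl-:3]`

B: What stands at the reacting centre?

A: The substrate carries a five-membered ring with two adjacent nitrogens and a trifluoromethyl group. C5 belongs to that ring and bears Cl3. The pyrazolide brings N2. C5-N2 forms and C5-Cl3 breaks. The drawing shows an attack of an anion on an aromatic carbon that carries a halogen.

B: How did the forecaster reason toward a barrier?

A: The forecaster judged that the ring could hold the incoming negative charge only poorly. The forecaster assumed that the trifluoromethyl group and the neighbouring ring nitrogen would make C5 somewhat electrophilic. The pyrazolide should be a moderate nucleophile. It reasoned that the anion would have to give up strong binding to the substrate to reach C5, and that this would raise the barrier. The good chloride leaving group and the strong new carbon-nitrogen bond were expected to lower it.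

B: And the lengths at the saddle point?

A: The forecaster reasoned that the poorly activated ring would need substantial chloride departure before the charge could be accommodated. It expected C5-N2 to be well developed but longer than in the product.

B: Now the energies.

A: For these, numbers mean gas-phase free energy (low modes after Grimme, at 298 K and 1 atm), counted from the two partners' complex, if nothing else is said. The origin of the geometries and energies is OrbMol v2, a neural network potential. The calculation returns a barrier of 24.2 kcal/mol. The blind guess of 23.0 kcal/mol for the barrier lay 1.2 kcal/mol too low. A single initial conformer lies behind the barrier.

B: And the energy of the whole step?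

A: The step carries a -30.0 kcal/mol reaction energy from one end of the path to the other, with the products still together as one complex.

B: How far has each bond come at the saddle point?

A: GFN2-xTB provided both the charges and the Wiberg bond orders. The computation shows a C5-N2 bond order of 0.47 at the transition state and a C5-Cl3 bond order of 0.83.

B: What about the chlorine in the optimised structures?

A: They show a C5-Cl3 separation of 1.70 Å in the path's first minimum and C5-Cl3 measuring 1.84 Å in the transition state. The forecast of 2.10 Å for C5-Cl3 proved 0.26 Å too long.

B: And the nitrogen?

A: Its bond shows C5-N2 measuring 1.40 Å at the product end of the path and C5-N2 measuring 1.86 Å in the transition structure. For this bond, the guess of 1.90 Å for C5-N2 proved 0.04 Å too long. The potential stands in for ωB97M-V with def2-TZVPD. The energy of the saddle point was lowered by three tenths of a kcal/mol, to agree with DFT on like steps.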